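`CN(C)C(=O)[CH:4]=[N+:6]=[N-:9].CS[C:7]#[C:3]C>>CS[C:7]1=[C:3](C)[C@H:4](C(=O)N(C)C)[N:6]=[N:9]1`

`c1ccc([CH:4]=[N+:6]=[N-:9])cc1.CS[C:7]#[C:3]C>>CS[C:7]1=[C:3](C)[C@H:4](c2ccccc2)[N:6]=[N:9]1`

The two reactions drawn here belong to one class: read from left to right, each is a 1,3-dipolar cycloaddition of a diazo compound to an alkyne.

What stays the same in both reactions is the alkyne, whose triple bond C3-C7 carries a methyl group on C3 and a methylthio group on C7. Also common to both is the diazo unit C4-N6-N9. C4 carries one hydrogen and is doubly bonded to N6, which bears the formal positive charge; N6 is doubly bonded to the terminal N9, which bears the formal negative charge. In each reaction two new bonds form, C4-C3 and N9-C7, and the drawing marks no bond as broken. C4-N6 drops to a single bond, and C3-C7 stands as a double bond in the product. The one group that is changed sits on C4, an atom that gains a bond. In the dimethylcarbamoyl member, C4 carries a dimethylcarbamoyl group, its carbonyl carbon bonded to C4 and its nitrogen bearing two methyl groups; in the phenyl member, C4 carries a phenyl ring. Each product is a ring of five atoms: C4, N6, N9, C7 and C3. C4 is its saturated ring atom, carrying one hydrogen and the changed group, while C3 keeps its methyl group and C7 its methylthio group.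

Electronic energy and the gas phase apply to every barrier here; the two barriers have the same kind of zero: the separated molecules; gaps of 1.0 kcal/mol or less are left uncalled; the geometries come from B3LYP-D3(BJ)/def2-SVP for both levels.

The dimethylcarbamoyl member's barrier stands at 14.8 kcal/mol and the phenyl member's at 12.5 kcal/mol at B3LYP-D3(BJ)/def2-SVP; between the two lies a gap of 2.3 kcal/mol, the phenyl member being the lower.

The barriers at B3LYP-D3(BJ)/def2-TZVP are 17.7 kcal/mol for the dimethylcarbamoyl member and 14.6 kcal/mol for the phenyl member: the two lie 3.1 kcal/mol apart, and the phenyl member has the lower barrier.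

With the change of level the dimethylcarbamoyl member's barrier moves by +2.9 kcal/mol and the phenyl member's by +2.1 kcal/mol; taken as the phenyl member's barrier less the dimethylcarbamoyl member's, the gap is -2.3 kcal/mol at B3LYP-D3(BJ)/def2-SVP and -3.1 kcal/mol at B3LYP-D3(BJ)/def2-TZVP, a move of 0.8 kcal/mol.

For the 407 pairs counted in this class, which 380 reactions make up, barriers move by 2.5 kcal/mol in the median, gaps by 0.4 kcal/mol, each taken without its sign; in eight of ten pairs the gap moves by 1.0 kcal/mol at most; where the gap is called at B3LYP-D3(BJ)/def2-SVP, in 282 pairs, the order holds at B3LYP-D3(BJ)/def2-TZVP in 247, turns in 1 and is too close to call in 34; the count takes in this pair too.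

As for a further pair of this class, carry the gap over from B3LYP-D3(BJ)/def2-SVP to B3LYP-D3(BJ)/def2-TZVP unchanged and allow 1.0 kcal/mol, which covers eight cases of ten; the barriers themselves move at least twice as far: 2.5 kcal/mol in the median against 0.4 kcal/mol; none of these numbers says how accurate either level is.

Worked on this pair: a move of 0.8 kcal/mol, within the allowance of 1.0 kcal/mol; the order of the two holds, with the phenyl member the lower at B3LYP-D3(BJ)/def2-SVP as at B3LYP-D3(BJ)/def2-TZVP.

How often such an estimate holds was counted on some computed cases of the class; for further cases it may hold less often.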